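Take this reaction, as drawn: `CC(=O)/[CH:2]=[N+:7](\C)[CH2-:5].N#C/[CH:3]=[CH:4]/C#N>>CC(=O)[C@H:2]1[N:7](C)[CH2:5][C@H:4](C#N)[C@H:3]1C#N`. As drawn, from left to right, this step is a 1,3-dipolar cycloaddition of an azomethine ylide to an alkene. Which bonds have to be made? Two of them, C2-C3 and C5-C4, and both are new on the product side. Which bonds are gone? None of the drawn bonds breaks. C3-C4 drops to a single bond, and the carbon-nitrogen double bond at C2 is drawn single in the product. What, then, is the ylide, `[CH2-:5]/[N+:7](C)=[CH:2]/C(C)=O`? Its reacting part is the chain C2, N7, C5. C2 carries one hydrogen and an acetyl group, N7 carries a methyl group and the formal positive charge, and C5 is a methylene end with the formal negative charge. What is its partner, `N#C/[CH:3]=[CH:4]/C#N`? It is an alkene whose two carbons, C3 and C4, each carry one hydrogen and one cyano group. And what do you find on the right, in `CC(=O)[C@@H:2]1[C@H:3](C#N)[C@@H:4](C#N)[CH2:5][N:7]1C`? You find one neutral molecule, built on a five-membered ring of C2, C3, C4, C5 and N7, with no formal charge on N7 or C5. C2, C3 and C4 are stereocentres, each drawn with a defined configuration. One set of geometries, optimised at B3LYP-D3(BJ)/def2-SVP, serves both levels; the energies are electronic, in the gas phase; reaction energies are differences between the separate, relaxed molecules of the two sides. From B3LYP-D3(BJ)/def2-SVP to B3LYP-D3(BJ)/def2-TZVP this step's reaction energy goes from -50.7 kcal/mol to -44.3 kcal/mol; the shift is +6.4 kcal/mol. In this class, with 449 steps counted, the median shift is +6.7 kcal/mol, with eight of ten between +5.9 kcal/mol and +8.0 kcal/mol; this step, one of those counted, lies inside that span. For a further step of this class, the class's rule gives its reaction energy at B3LYP-D3(BJ)/def2-TZVP as the one at B3LYP-D3(BJ)/def2-SVP plus 6.7 kcal/mol, give or take 1.3 kcal/mol, as far as that span reaches from the median; such a margin covers the move from one level to the other and says nothing of the error left at the second. Worked on this step, -50.7 kcal/mol plus 6.7 kcal/mol makes -44.0 kcal/mol; the value computed at B3LYP-D3(BJ)/def2-TZVP is -44.3 kcal/mol; the difference, 0.3 kcal/mol, is inside the margin. On the same geometries the more reliable ωB97M-V/def2-TZVP gives this step a reaction energy of -60.1 kcal/mol.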